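The forecaster saw the two structures, the bonds that change, the level, the medium and the question; it saw no number from the calculation, neither an energy nor a length nor a bond order. The step as drawn is `C/[CH:6]=[CH:1]/[CH:2]=[CH2:5].CCC/[CH:3]=[N:9]/C>>CCC[C@H:3]1[CH2:5][CH:2]=[CH:1][C@H:6](C)[N:9]1C`. As drawn, from left to right, this step is a hetero-Diels-Alder reaction of a diene with a heterodienophile. Partner A is `[CH2:5]=[CH:2]/[CH:1]=[CH:6]/C`, which bears C1, C2, C5 and C6, and partner B is `CCC/[CH:3]=[N:9]/C`, which bears C3 and N9.

The drawing can be read directly. C5 is the unsubstituted methylene end of the diene, and C6 is the end that bears the methyl group. C3 carries the propyl group and N9 carries a methyl group. Two bonds form, C5-C3 and C6-N9, and they close a six-membered ring that contains nitrogen. In the product C2-C1 rises to a double bond, while C5-C2 and C1-C6 drop to single bonds and C3-N9 drops to a single bond. The reacting atoms form a ring of six atoms at the transition state, and the path studied here is the exo one, with propyl as the reference group.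

From these structures the forecaster reasoned that no catalyst or charge was present and that the imine was an unactivated partner. It thought that the alkyl group on nitrogen would raise the energy of the empty orbital of the imine. Both partners should therefore be electronically ordinary, so the barrier should stand above what an activated dienophile would give, and an entropy cost should come on top for bringing two molecules together. The two forming bonds were expected to differ. The forecaster reasoned that C3 was the more electrophilic end of the imine, so C5-C3 should be the shorter bond. It argued that the methyl groups on C6 and N9 and the lone pair on nitrogen would hold C6-N9 back, and it expected that bond to stay distinctly longer. The forecaster judged the step to be concerted and anywhere from thermoneutral to mildly exothermic, and it expected the transition state to be central.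

For the energies that follow, here the level is ωB97M-V/def2-TZVP//B3LYP-D3(BJ)/def2-SVP in the gas phase, energies are told in free energy (low modes after Grimme, 1 M) and a barrier is measured from the separated molecules, save where something else is named. The path runs in one stage, and the saddle point on it has a single imaginary frequency of 488i cm-1. The first number for that saddle point is a barrier of 17.8 kcal/mol above the separated molecules, in electronic energy at B3LYP-D3(BJ)/def2-SVP in the gas phase. A continuum medium enters next, and going from the gas phase to the SMD (solvation model based on density) continuum model of acetonitrile at B3LYP-D3(BJ)/def2-SVP, in electronic energy, raises the barrier, counted from the separated molecules, by 1.5 kcal/mol. For the second continuum medium, going from the gas phase to the SMD (solvation model based on density) continuum model of toluene at B3LYP-D3(BJ)/def2-SVP, in electronic energy, raises the barrier, counted from the separated molecules, by 1.1 kcal/mol. The free energy comes next, across five levels. One set of structures, the saddle point and the minima on both sides as optimised at B3LYP-D3(BJ)/def2-SVP, gives a barrier in free energy (low modes after Grimme, 1 M) above the separated molecules in the gas phase of 32.1 kcal/mol at B3LYP-D3(BJ)/def2-SVP, 43.8 kcal/mol at B3LYP/6-31G(d), 30.1 kcal/mol at PBE0-D3(BJ)/def2-SVP, 33.0 kcal/mol at PBE0-D3(BJ)/def2-TZVP and 37.5 kcal/mol at ωB97M-V/def2-TZVP. The blind forecast of 37.0 kcal/mol for the barrier in free energy (low modes after Grimme, 1 M) above the separated molecules at ωB97M-V/def2-TZVP//B3LYP-D3(BJ)/def2-SVP in the gas phase proved 0.5 kcal/mol too low, which counts as a hit.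

What the partners spend at the saddle point can be read from their deformed forms. The electronic distortion energy of partner B at B3LYP-D3(BJ)/def2-SVP in the gas phase, 9.7 kcal/mol, is smaller than that of partner A, 24.9 kcal/mol. Between those two deformed partners the calculation has an electronic interaction energy of -16.9 kcal/mol between the two distorted partners at the transition state at B3LYP-D3(BJ)/def2-SVP in the gas phase. On the orbitals, the gap from the HOMO of partner B to the LUMO of partner A at B3LYP-D3(BJ)/def2-SVP, 5.9 eV, is smaller than the gap from the HOMO of partner A to the LUMO of partner B at B3LYP-D3(BJ)/def2-SVP, 6.2 eV. For the step as a whole, the calculation arrives at a reaction energy that comes to -12.9 kcal/mol between the separate, relaxed molecules of the two sides, in free energy (low modes after Grimme, 1 M) at ωB97M-V/def2-TZVP//B3LYP-D3(BJ)/def2-SVP in the gas phase. At this level the step lies further downhill than the forecaster's guess of thermoneutral to mildly exothermic.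

The forming bonds themselves come next. The path ends with C5-C3 measuring 1.55 Å at the product end of the path; the saddle point has C5-C3 measuring 2.30 Å at the transition state. The forecast of 2.15 Å for C5-C3 proved 0.15 Å too short, which counts as a hit. For the carbon-nitrogen bond, the same two points give C6-N9 measuring 1.47 Å at the product end of the path and C6-N9 measuring 1.99 Å at the transition state. The forecast of 2.45 Å for C6-N9 proved 0.46 Å too long.

The electronic structure of the saddle point needs a convention: the bond orders are of Wiberg's kind, in the IAO basis and the charges are IAO charges, at B3LYP-D3(BJ)/def2-SVP. The forming bonds stand at a bond order of 0.34 for C5-C3 at the transition state and a bond order of 0.45 for C6-N9. Within the diene frame the optimised structure has a bond order of 1.40 for C2-C1, a bond order of 1.51 for C5-C2 and a bond order of 1.37 for C1-C6, and the imine keeps a bond order of 1.51 for C3-N9. The partners carry a net charge of 0.00 e on partner A at the transition state and a net charge of 0.00 e on partner B at the transition state. The motion across the saddle point divides as well: of the stretching of the two forming bonds in the imaginary mode, C5-C3 makes up 45%, and of the stretching of the two forming bonds in the imaginary mode, C6-N9 makes up 55%. The calculation also assigns a synchronicity of 0.86 at the transition state. C5-C3 has covered 35% of the way to its product bond order at the transition state, and C6-N9 has covered 46% of the way to its product bond order. The two forming bonds have made 40% of their change in bond order on average. The blind forecast that the transition state would be central holds: the transition state is central.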